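Two bonds have to be made in `FC(F)(F)[C:7]([CH:6]=[CH2:8])=[CH2:9].Fc1cccc(C[CH:1]=[O:4])c1>>Fc1cccc(C[C@H:1]2[CH2:8][CH:6]=[C:7](C(F)(F)F)[CH2:9][O:4]2)c1`: C8-C1 and C9-O4. Read the drawing atom by atom. C1 is the aldehyde carbon, carrying the methylene that links it to the fluorinated benzene ring, and O4 is its oxygen. C1-O4 drops to a single bond. The diene runs C8, C6, C7, C9, with the trifluoromethyl group on C7. C8-C6 drops to a single bond, C7-C9 drops to a single bond, and C6-C7 rises to a double bond. The ends of the diene, C8 and C9, finish on the two atoms of the aldehyde group, and a ring of six atoms closes: C1, C8, C6, C7, C9 and O4.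

The step drawn here, read from left to right, is a hetero-Diels-Alder reaction of a diene with a heterodienophile.

At the saddle point the reacting atoms form a ring of six atoms, and its shape is endo. A chemist planning this step wants a number for the pass between the starting materials and the ring. How high is it? What does "the barrier" stand for when one saddle point can be quoted in several ways? How far does the number move when the same structures are scored by another method? And where does the step end?

First the terms of the quote: energies are given in electronic energy at ωB97M-V/def2-TZVP//B3LYP-D3(BJ)/def2-SVP in the gas phase and a barrier is counted from the separated molecules, unless something else is named. For this saddle point the calculation gives a barrier of 21.5 kcal/mol at ωB97M-V/def2-TZVP//B3LYP-D3(BJ)/def2-SVP in the gas phase, in electronic energy, above the separated molecules.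

Now hold the structures fixed and change only the method that scores them. The barrier in electronic energy above the separated molecules in the gas phase, always with the saddle point and the minima on both sides as optimised at B3LYP-D3(BJ)/def2-SVP, comes to 14.9 kcal/mol at B3LYP-D3(BJ)/def2-SVP, 17.3 kcal/mol at M06-2X/6-31G(d), 20.9 kcal/mol at ωB97X-D/6-311+G(d,p), 22.6 kcal/mol at ωB97X-D/def2-TZVP and 21.5 kcal/mol at ωB97M-V/def2-TZVP.

Each figure can be set beside the barrier from the geometry's own method. In electronic energy in the gas phase, the change from B3LYP-D3(BJ)/def2-SVP to M06-2X/6-31G(d)//B3LYP-D3(BJ)/def2-SVP raises the barrier, counted from the separated molecules, by 2.4 kcal/mol. Next, in electronic energy in the gas phase, the change from B3LYP-D3(BJ)/def2-SVP to ωB97X-D/6-311+G(d,p)//B3LYP-D3(BJ)/def2-SVP raises the barrier, counted from the separated molecules, by 6.0 kcal/mol. Last, in electronic energy in the gas phase, the change from B3LYP-D3(BJ)/def2-SVP to ωB97X-D/def2-TZVP//B3LYP-D3(BJ)/def2-SVP raises the barrier, counted from the separated molecules, by 7.7 kcal/mol.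

That covers the climb, and the far side of the pass remains.

The ring closes with a -23.2 kcal/mol reaction energy at B3LYP-D3(BJ)/def2-SVP in the gas phase, in electronic energy, between the minima at the two ends of the path. The calculation also reports a -25.6 kcal/mol reaction energy at ωB97M-V/def2-TZVP//B3LYP-D3(BJ)/def2-SVP in the gas phase, in electronic energy, between the minima at the two ends of the path.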